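Look with me at the groups around the reacting atoms in this drawing: `CC[C:1](=[O:2])/[C:9](c1cccnc1)=[C:8](/C)[O:4][SiH3:7]>>CC/[C:1]([O:2][SiH3:7])=[C:9](\c1cccnc1)[C:8](C)=[O:4]`. The step drawn here, read from left to right, is a 1,5-shift of a silyl group between the two oxygens of a silyl enol ether of a 1,3-dicarbonyl compound.

What do you find on the left? The reactant carries an ethyl group on C1 and a methyl group on C8. Between those two carbons stands C9, which bears a pyridine ring; one ring carbon lies between the point of attachment and the ring nitrogen. C1 is a ketone carbon, doubly bonded to O2. C9 is doubly bonded to C8, and C8 also holds O4, which carries the silyl group through Si7. Silicon has three hydrogens besides that oxygen. Neither structure carries a formal charge.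

And on the right? The product is a silyl enol ether as well, now with Si7 on O2, and its ketone carbon is C8, with O4 as the carbonyl oxygen. Which bonds must change? The O2-Si7 bond forms and the O4-Si7 bond breaks, so Si7 passes from O4 to O2. What happens along the chain of three carbons between the two oxygens? On one side, O2-C1 drops to a single bond and C1-C9 rises to a double bond. On the other side, C9-C8 drops to a single bond and C8-O4 rises to a double bond.

The barriers told here are electronic energies, all at B3LYP-D3(BJ)/def2-SVP; as its zero a barrier has the reactant at its lowest located minimum; every structure stays as optimised in the gas phase; a solvent model changes the energy alone. In a conductor-like polarizable continuum model of acetonitrile this step's barrier is 3.5 kcal/mol; in the SMD (solvation model based on density) continuum model of acetonitrile it is 3.3 kcal/mol; the shift with the change of model is -0.2 kcal/mol. Looking at all 171 counted steps of this class, the same change of model shifts the barrier by -0.2 kcal/mol in the median, and by -0.3 kcal/mol to -0.2 kcal/mol in eight of ten; this step is one of the counted; it lies at the upper edge of that span. Should a further step of the class come up, the barrier in the conductor-like model of acetonitrile less 0.2 kcal/mol serves as the estimate of the one in the SMD model of acetonitrile; that estimate has a margin of 0.1 kcal/mol, the farthest that the span runs from its median; the margin speaks of the shift alone and leaves open whether either model is right. Put to this step, the rule gives 3.5 kcal/mol less 0.2 kcal/mol, or 3.3 kcal/mol: to the tenth the barrier computed in the SMD model of acetonitrile; with nothing taken off the gap would be 0.2 kcal/mol.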